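`CC(=O)[N-:2][N+:3](C)=[CH2:5].C[C:8]#[CH:4]>>CC(=O)[N:2]1[N:3](C)[CH2:5][CH:4]=[C:8]1C`

`CC(=O)[N-:2][N+:3](C)=[CH2:5].Br[C:8]#[CH:4]>>CC(=O)[N:2]1[N:3](C)[CH2:5][CH:4]=[C:8]1Br`

Taken from left to right as drawn, each of the two reactions is a 1,3-dipolar cycloaddition of an azomethine imine to an alkyne.

One change separates the two reactions: the group on C8 is a methyl group in the methyl member and a bromine atom in the bromo member. Left-hand side, both members: two separate molecules. One is the azomethine imine, with an acetyl group on N2, a methyl group on N3 and a methylene end at C5; it carries a negative formal charge on N2 and a positive one on N3. The other is a terminal alkyne, with C4 triple-bonded to C8. Right-hand side: one molecule, built on a five-membered ring of N2, N3, C5, C4 and C8, with the formal charges gone. Two bonds form, the same pair in both members: C5-C4 and N2-C8. C5-N3 drops to a single bond. C4-C8, triple on the left, is a double bond on the right, inside the ring. Location of the changed group: directly on C8, on both sides, so it sits on an atom whose bonds change, an alkyne carbon on the left and a ring carbon on the right.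

The level B3LYP-D3(BJ)/def2-SVP and the gas phase are common to the four reaction energies; one definition serves both members: right-hand side less left-hand side, taken between the separate, relaxed molecules of the two sides; lower means further towards the negative; at 1.0 kcal/mol or less apart, two reaction energies are too close to call; reactants and products keep the structures optimised at B3LYP-D3(BJ)/def2-SVP, where their harmonic frequencies are computed as well; a molecule's zero-point-corrected energy takes in, beside the electronic energy, the energy that its harmonic vibrations keep at absolute zero.

For the reaction energy in electronic energy the calculation returns -64.1 kcal/mol for the methyl member and -62.7 kcal/mol for the bromo member: a difference of 1.4 kcal/mol, and the methyl member lies lower.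

The methyl member has a reaction energy of -59.3 kcal/mol in the zero-point-corrected energy, the bromo member one of -58.8 kcal/mol; with a difference of 0.5 kcal/mol no lower member is named.

Subtracting the methyl member's reaction energy from the bromo member's gives the energy of a formal exchange: the bromo member's reaction forwards, the methyl member's backwards.

From electronic energy to the zero-point-corrected energy, +4.8 kcal/mol is the shift of the methyl member's reaction energy and +3.9 kcal/mol that of the bromo member's; with its sign, the difference is +1.4 kcal/mol before and +0.5 kcal/mol after the change, 0.9 kcal/mol apart.

In this class, where 263 pairs of 257 reactions are counted, a reaction energy shifts by 4.4 kcal/mol in the median, a difference by 0.1 kcal/mol (sizes only); eight in ten differences change by 0.3 kcal/mol at most; 197 pairs can be ranked in electronic energy, and in the zero-point-corrected energy the ranking is unchanged in 194, reversed in none and lost, as too close, in 3; this pair was itself counted for the class.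

For a pair of the class that was not counted, no correction is applied: the difference in electronic energy is taken over in the zero-point-corrected energy, and eight times out of ten that misses by 0.3 kcal/mol or less; in 194 of the 197 ranked pairs the lower member stays the same; single reaction energies are shifted at least twice as much, 4.4 kcal/mol against 0.1 kcal/mol in the median; the 0.3 kcal/mol reflects how the differences scatter, not how accurate the harmonic treatment is.

The rule, applied to this pair, misses by 0.9 kcal/mol, outside the 0.3 kcal/mol allowed; the ranking that can be given in electronic energy, with the methyl member lower, is too close to call in the zero-point-corrected energy.

How often such an estimate holds was counted on some computed cases of the class; for further cases it may hold less often.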